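`C[N:3]=[N+:5]=[N-:4].C[C:6]([N+](=O)[O-])=[CH2:2]>>C[N:3]1[N:5]=[N:4][C@:6](C)([N+](=O)[O-])[CH2:2]1`

`N#Cc1cccc([N:3]=[N+:5]=[N-:4])c1.C[C:6]([N+](=O)[O-])=[CH2:2]>>C[C@:6]1([N+](=O)[O-])[N:4]=[N:5][N:3](c2cccc(C#N)c2)[CH2:2]1`

The two reactions drawn here belong to one class: read from left to right, each is a 1,3-dipolar cycloaddition of an azide to an alkene.

Same in both: the alkene partner and the way the azide's two ends meet it. In the alkene, C6 carries a methyl group and a nitro group, and its double bond runs to the methylene end, C2. Each azide is a chain of three nitrogens: N3 carries the substituent, N5 is the central atom with the formal plus charge, and N4 is the terminal atom with the formal minus charge. Two bonds form in both reactions, N3-C2 and N4-C6. Nothing breaks outright in the drawing: the N3-N5 double bond drops to a single bond, and C2-C6 drops to a single bond as well.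

The one change is the group on N3, an atom that gains a bond. The methyl member has a methyl group there. The 3-cyanophenyl member has a benzene ring joined to N3 through one ring carbon. Its cyano group sits out on that ring, at the meta position, two ring bonds from the carbon attached to N3.

Each product is a five-membered ring, a triazoline, with the ring atoms N3, N5, N4, C6 and C2. N3 keeps its group, C6 is a ring carbon carrying the methyl and nitro groups, and C2 is the ring methylene.

A gap is called only where it is larger than 1.0 kcal/mol; the kind of energy and the medium stay the same throughout: electronic energy, in the gas phase; a barrier means, for both members, the height above the separated molecules; the geometries come from B3LYP-D3(BJ)/def2-SVP for both levels.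

The methyl member's barrier stands at 16.9 kcal/mol and the 3-cyanophenyl member's at 20.4 kcal/mol at M06-2X/def2-TZVP; the methyl member's is the lower by 3.5 kcal/mol.

The methyl member comes to a barrier of 15.2 kcal/mol at ωB97M-V/def2-TZVP, the 3-cyanophenyl member to one of 18.0 kcal/mol: the methyl member has the lower barrier, by 2.8 kcal/mol.

The change from M06-2X/def2-TZVP to ωB97M-V/def2-TZVP moves the methyl member's barrier by -1.7 kcal/mol and the 3-cyanophenyl member's by -2.4 kcal/mol; the 3-cyanophenyl member's barrier less the methyl member's makes a gap of +3.5 kcal/mol before the change and of +2.8 kcal/mol after, a move of 0.7 kcal/mol.

Taking the counted pairs of the class together, 490 pairs of 505 reactions, the median size of a barrier's move is 2.3 kcal/mol, that of a gap's move 0.2 kcal/mol; 0.4 kcal/mol or less is the move of eight gaps in ten; among the 271 pairs with a called gap at M06-2X/def2-TZVP the order is the same at ωB97M-V/def2-TZVP for 256, the other way round for none and too close to call for 15; this pair is one of those counted.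

With a further pair of the class in view, the gap at ωB97M-V/def2-TZVP is usually found within 0.4 kcal/mol of the gap at M06-2X/def2-TZVP; the barriers themselves move at least twice as far: 2.3 kcal/mol in the median against 0.2 kcal/mol; what is counted is what the change of level does to a pair's gap, not the error of either level.

Worked on this pair: a move of 0.7 kcal/mol, beyond the allowance of 0.4 kcal/mol; the methyl member has the lower barrier at M06-2X/def2-TZVP and at ωB97M-V/def2-TZVP alike: the order holds.

How often such an estimate holds was counted on some computed cases of the class; for further cases it may hold less often.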